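Start with what is drawn. One partner is `CC(C)/[CH:5]=[S+:1]/[O-:4]`: an isopropyl group sits on C5, which is double-bonded to S1, and S1 carries O4. The other is the alkene `C[C:9](c1ccoc1)=[CH2:3]`: C9 carries a methyl group and a 3-furyl ring, and C3 is a bare methylene end. The whole step is `CC(C)/[CH:5]=[S+:1]/[O-:4].C[C:9](c1ccoc1)=[CH2:3]>>CC(C)[C@H:5]1[S:1][O:4][CH2:3][C@@:9]1(C)c1ccoc1`. C5-C9 forms and O4-C3 forms, and a ring of five atoms closes, made of C5, S1, O4, C3 and C9. The ethyl member starts from the same sulfur partner and `[CH2:3]=[C:9](C)CC`, an alkene with an ethyl group where the other has its 3-furyl ring. The change sits on C9 itself, an atom that gains a bond; the methyl group beside it and the isopropyl group on C5 stay as they are.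

The forecaster reasoned that the ring's conjugation with the double bond would improve the orbital match with the partner. It reasoned that charge or radical-like character would build on C9 in the transition state. A flat ring on that atom should spread this character, while an ethyl chain should offer only weak help. The forecaster expected the 3-furyl member to have the lower barrier and guessed a size for the gap.

What follows is electronic energy at ωB97M-V/def2-TZVP on geometries from B3LYP-D3(BJ)/def2-SVP in the gas phase wherever nothing else is named, with each barrier counted from the separated molecules. The order of the two barriers: the blind forecast that the 3-furyl member would have the lower barrier holds: the barrier in electronic energy above the separated molecules at ωB97M-V/def2-TZVP//B3LYP-D3(BJ)/def2-SVP in the gas phase for the ethyl member, 24.1 kcal/mol, is higher than that for the 3-furyl member, 20.7 kcal/mol. The blind forecast of 2.5 kcal/mol for the gap by which the 3-furyl member would lie below the other, both barriers taken in electronic energy above the separated molecules at ωB97M-V/def2-TZVP//B3LYP-D3(BJ)/def2-SVP in the gas phase, came out 0.9 kcal/mol too small, which counts as a hit. In the calculation, the barrier in electronic energy above the separated molecules at ωB97M-V/def2-TZVP//B3LYP-D3(BJ)/def2-SVP in the gas phase of the 3-furyl member lies 3.4 kcal/mol below that of the ethyl member.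

Now the transition states of the two members. The bond to ask about at this point is C5-C9, the new bond at C9. In distance, C5-C9 at the transition state of the 3-furyl member, 2.34 Å, is longer than that bond at the transition state of the ethyl member, 2.26 Å. The bond orders are of Wiberg's kind, in the IAO basis, at B3LYP-D3(BJ)/def2-SVP. On the progress of this bond, the share of its change in bond order that C5-C9 has made at the transition state of the ethyl member, 38%, and that at the transition state of the 3-furyl member, 34%, are about the same.

The other new bond is O4-C3, at the methylene end of the alkene. Its progress comes next: the share of its change in bond order that O4-C3 has made at the transition state of the 3-furyl member, 44%, is larger than that at the transition state of the ethyl member, 38%. At the transition state of the ethyl member, C5-C9 and O4-C3 are about equally far along. For its length, O4-C3 at the transition state of the ethyl member, 2.08 Å, is longer than that bond at the transition state of the 3-furyl member, 1.98 Å.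

Two things remain for both members, the place of the saddle point on the path and the end of the step. The transition state is early in both members. Where the step ends, the reaction energy in electronic energy between the separate, relaxed molecules of the two sides at ωB97M-V/def2-TZVP//B3LYP-D3(BJ)/def2-SVP in the gas phase for the ethyl member, -31.3 kcal/mol, and that for the 3-furyl member, -31.6 kcal/mol, are about the same. The geometry calculation has its own pair of barriers: the barrier in electronic energy above the separated molecules at B3LYP-D3(BJ)/def2-SVP in the gas phase for the ethyl member, 12.5 kcal/mol, is higher than that for the 3-furyl member, 8.6 kcal/mol.

And the O4-C3 distance at the transition state: does it go along with the barrier?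

In this pair the lower barrier in electronic energy above the separated molecules at ωB97M-V/def2-TZVP//B3LYP-D3(BJ)/def2-SVP in the gas phase goes with the shorter O4-C3 distance at the transition state.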